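Start with the drawing: `Cc1ccc(/[CH:1]=[CH:5]\[CH2:7][B:2](C)C)cc1>>Cc1ccc([C@@H:1]([B:2](C)C)[CH:5]=[CH2:7])cc1`. On the left, a benzene ring with a methyl group at its far end sits on C1. C1 is double-bonded to C5, and the ring and the boron-bearing methylene carbon C7 stand on the same side of that double bond. Boron, B2, carries two methyl groups and sits on C7. On the right, C1 holds both the ring and boron, and C5 and C7 make up a terminal vinyl group. The bond B2-C7 breaks and the new bond B2-C1 forms, while C5-C1 drops to a single bond and C7-C5 rises to a double bond. The step drawn here, read from left to right, is a 1,3-borotropic shift of an allylboron compound.

From the structures one would expect a single cyclic transition state with no intermediate. The forecaster pictured the empty orbital on boron reaching both ends of the allyl unit. It reasoned that the ring should stabilise partial positive character developing at C1. The two methyl groups on boron were expected to push the barrier up slightly. The forecaster concluded that the barrier should be low. For the energy of the product, the ring would lose its conjugation with the double bond. The forecaster argued that the cost of the cis arrangement would disappear in exchange. It also thought the benzylic position of the new bond would count in the product's favour. It judged that product and reactant should lie close in energy, with the product very slightly uphill.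

How high is the climb? What follows is electronic energy at ωB97M-V/def2-TZVP on geometries from B3LYP-D3(BJ)/def2-SVP in the gas phase wherever nothing else is named, with each barrier counted from the reactant at its lowest located minimum. The calculation puts the step at a barrier of 13.8 kcal/mol in electronic energy above the reactant at its lowest located minimum at ωB97M-V/def2-TZVP//B3LYP-D3(BJ)/def2-SVP in the gas phase. The blind forecast of 13.0 kcal/mol for the barrier in electronic energy above the reactant at its lowest located minimum at ωB97M-V/def2-TZVP//B3LYP-D3(BJ)/def2-SVP in the gas phase was 0.8 kcal/mol too low, which counts as a hit.

The count can also start where the path itself begins, and from there the saddle point stands at a barrier of 13.0 kcal/mol in electronic energy above the minimum at the reactant end of the path at ωB97M-V/def2-TZVP//B3LYP-D3(BJ)/def2-SVP in the gas phase.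

Now the level of theory. Keeping the structures of the saddle point and of the minima on both sides as B3LYP-D3(BJ)/def2-SVP gave them, the barrier in electronic energy above the reactant at its lowest located minimum in the gas phase is 16.8 kcal/mol at B3LYP-D3(BJ)/def2-SVP, 16.5 kcal/mol at B3LYP-D3(BJ)/6-31G(d), 10.7 kcal/mol at M06-2X/6-31G(d), 12.3 kcal/mol at M06-2X/def2-TZVP and 13.8 kcal/mol at ωB97M-V/def2-TZVP. Swapping only the basis set, set against B3LYP-D3(BJ)/def2-SVP, B3LYP-D3(BJ)/6-31G(d)//B3LYP-D3(BJ)/def2-SVP moves the barrier, counted from the reactant at its lowest located minimum, by 0.3 kcal/mol, which counts as about the same, both in electronic energy in the gas phase. Swapping the functional as well, set against B3LYP-D3(BJ)/def2-SVP, M06-2X/6-31G(d)//B3LYP-D3(BJ)/def2-SVP lowers the barrier, counted from the reactant at its lowest located minimum, by 6.1 kcal/mol, both in electronic energy in the gas phase. Keeping that functional and changing the basis set once more, set against B3LYP-D3(BJ)/def2-SVP, M06-2X/def2-TZVP//B3LYP-D3(BJ)/def2-SVP lowers the barrier, counted from the reactant at its lowest located minimum, by 4.5 kcal/mol, both in electronic energy in the gas phase.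

The solvent comes last. For the polar medium, going from the gas phase to a conductor-like polarizable continuum model of acetonitrile at B3LYP-D3(BJ)/def2-SVP, in electronic energy, moves the barrier, counted from the reactant at its lowest located minimum, by 0.1 kcal/mol, which counts as about the same, and going from the gas phase to the SMD (solvation model based on density) continuum model of acetonitrile at B3LYP-D3(BJ)/def2-SVP, in electronic energy, moves the barrier, counted from the reactant at its lowest located minimum, by 0.3 kcal/mol, which counts as about the same. Then the second solvent: going from the gas phase to a conductor-like polarizable continuum model of toluene at B3LYP-D3(BJ)/def2-SVP, in electronic energy, moves the barrier, counted from the reactant at its lowest located minimum, by 0.1 kcal/mol, which counts as about the same, and going from the gas phase to the SMD (solvation model based on density) continuum model of toluene at B3LYP-D3(BJ)/def2-SVP, in electronic energy, moves the barrier, counted from the reactant at its lowest located minimum, by 0.4 kcal/mol, which counts as about the same.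

Where does the step lead? The geometry's own level gives a reaction energy of 5.2 kcal/mol in electronic energy between the minima at the two ends of the path at B3LYP-D3(BJ)/def2-SVP in the gas phase. The step ends with a reaction energy of 3.4 kcal/mol in electronic energy between the minima at the two ends of the path at ωB97M-V/def2-TZVP//B3LYP-D3(BJ)/def2-SVP in the gas phase. The two sides show a reaction energy of 2.9 kcal/mol in electronic energy between the separate, relaxed molecules of the two sides at ωB97M-V/def2-TZVP//B3LYP-D3(BJ)/def2-SVP in the gas phase. The blind forecast of 1.0 kcal/mol for the reaction energy in electronic energy between the separate, relaxed molecules of the two sides at ωB97M-V/def2-TZVP//B3LYP-D3(BJ)/def2-SVP in the gas phase was 1.9 kcal/mol too low, which counts as a hit.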